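The question is how high the barrier stands and what the transition state looks like in the step `C[N-:4][N+:7]#[C:3]c1ccccc1.CO[C:5]#[C:2]C>>CO[c:5]1[c:3](-c2ccccc2)[n:7][n:4](C)[c:2]1C`.

The forecaster thought that the methoxy group would make the alkyne electron-rich. The step drawn here, read from left to right, is a 1,3-dipolar cycloaddition of a nitrile imine to an alkyne. Partner A is `C[N-:4][N+:7]#[C:3]c1ccccc1`, which bears C3, N4 and N7, and partner B is `C[C:2]#[C:5]OC`, which bears C2 and C5. In partner A, C3 carries the phenyl group and N4 carries a methyl group; N4 bears the formal negative charge and N7 the formal positive charge. In partner B, C5 carries the methoxy group and C2 carries a methyl group, and neither atom bears a formal charge. Two bonds form, C3-C5 and N4-C2. In the drawn product, C2, C3, C5, N4 and N7 make up a ring of five atoms. C3-N7 is drawn as a triple bond in partner A and as a ring bond in the product, and C5-C2 is drawn the same way in partner B and the product.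

The forecaster reasoned that partner A would act mainly as the electron acceptor. It thought that C3 would be the more electrophilic end of partner A. It expected charge to build up unevenly on the alkyne, so the two new bonds should form unevenly too. The forecaster expected C3-C5 to be the more advanced bond at the transition state, while N4-C2 should still be long. It also thought that the methoxy group would stabilise positive character on C5, and that this would keep the imbalance moderate.

For the barrier, the forecaster argued that the reaction would have to pay to bend the linear dipole and to align the two partners. It thought that the phenyl group on C3 would slightly raise the cost of that bending. It reasoned that the step would be strongly exergonic, so the transition state should lie early with both forming bonds still long.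

The rest of this answer takes the calculated results in turn: energies, then distances, then bond orders.

The level is ωB97M-V/def2-TZVP//B3LYP-D3(BJ)/def2-SVP in the gas phase, the energies are given in free energy (harmonic, 1 M) and a barrier is counted from the complex of the two partners, unless something else is named. The path runs in one stage. The calculation gives a barrier that comes to 16.3 kcal/mol in free energy (harmonic, 1 M) above the complex of the two partners at ωB97M-V/def2-TZVP//B3LYP-D3(BJ)/def2-SVP in the gas phase. The blind forecast of 22.0 kcal/mol for the barrier in free energy (harmonic, 1 M) above the complex of the two partners at ωB97M-V/def2-TZVP//B3LYP-D3(BJ)/def2-SVP in the gas phase turned out 5.7 kcal/mol too high. Across the whole step, the computed balance is a reaction energy of -103.3 kcal/mol in free energy (harmonic, 1 M) between the minima at the two ends of the path at ωB97M-V/def2-TZVP//B3LYP-D3(BJ)/def2-SVP in the gas phase.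

Next comes the geometry of the saddle point. The optimised structure has C3-C5 measuring 2.33 Å at the transition state. The forecast of 2.20 Å for C3-C5 turned out 0.13 Å too short, which counts as a hit. The second forming bond appears with N4-C2 measuring 2.52 Å. The forecast of 2.50 Å for N4-C2 turned out 0.02 Å too short, which counts as a hit. The finished ring holds C3-C5 measuring 1.43 Å at the product end of the path and N4-C2 measuring 1.37 Å.

The remaining question is the look of the transition state. By bond order is meant the Wiberg bond order in the IAO basis, by charge the IAO charge, at B3LYP-D3(BJ)/def2-SVP. The two new contacts show a C3-C5 bond order of 0.21 at the transition state and an N4-C2 bond order of 0.16. The bonds of the original skeleton stand at an N7-N4 bond order of 1.48, a C3-N7 bond order of 2.02 and a C5-C2 bond order of 2.50. C3-C5 has covered 17% of the way to its product bond order, and N4-C2 has covered 13% of the way to its product bond order. The two forming bonds have made 15% of their change in bond order on average. The blind forecast that the transition state would be early holds: the saddle point is early.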